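`COc1ccc([C:5]2=[CH:3][CH2:1][C:7](=[O:6])[CH2:9]2)cc1`

Which bonds between the labelled atoms have to be made and broken here, at C1, C9 and C7? Read them off the reaction as drawn: `COc1ccc([C:5]2=[CH:3][CH2:1][C:7](=[O:6])[CH2:9]2)cc1>>COc1ccc([C:5]([CH:3]=[CH2:1])=[CH2:9])cc1.[C-:7]#[O+:6]`. As drawn, from left to right, this step is a cheletropic loss of carbon monoxide from a cyclic ketone to a diene.

What is the reactant, `COc1ccc([C:5]2=[CH:3][CH2:1][C:7](=[O:6])[CH2:9]2)cc1`? It holds a five-membered ring of C5, C3, C1, C7 and C9. C7 is the carbonyl carbon, doubly bonded to O6 and joined to its two ring neighbours, C1 and C9, each a methylene carbon. C3 and C5 share the carbon-carbon double bond of the ring. C3 bears one hydrogen. C5 bears an aryl ring, a benzene ring with a methoxy group para to C5.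

Which bonds go? C1-C7 breaks, and C9-C7 breaks: these are the two ring bonds that C7 holds. Does a new bond form between atoms that were apart in the reactant? No, every other change is one of bond order. C7-O6 rises to a triple bond, and C7 and O6 leave as carbon monoxide, `[C-]#[O+]`. C3-C5 drops to a single bond. C1-C3 rises to a double bond, and C5-C9 rises to a double bond. Does any hydrogen change place? No: C1 and C9 carry two hydrogens on both sides of the arrow, and C3 carries one.

And what is new in the diene, `[CH2:1]=[CH:3][C:5](=[CH2:9])c1ccc(OC)cc1`? The five-membered ring is gone, and in its place stands an open chain of C1, C3, C5 and C9 with a double bond at each end, C1 and C9 now being methylene ends.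

Geometries from B3LYP-D3(BJ)/def2-SVP; on them electronic energies in the gas phase, barriers from the reactant at its lowest located minimum. This step's barrier is 55.3 kcal/mol at B3LYP-D3(BJ)/def2-SVP and 51.5 kcal/mol at B3LYP-D3(BJ)/def2-TZVP: it moves by -3.8 kcal/mol. Among the 378 steps of its class computed alike the median move is -3.5 kcal/mol; between -4.0 kcal/mol and -2.7 kcal/mol lie eight of ten: this step lies inside that span. For a next step of this class computed alike: add the class's median to the barrier at B3LYP-D3(BJ)/def2-SVP and allow for 0.8 kcal/mol: so near the sum came to the barrier at B3LYP-D3(BJ)/def2-TZVP in eight of ten or more of these steps. For this step the sum is 51.8 kcal/mol and the barrier at B3LYP-D3(BJ)/def2-TZVP 51.5 kcal/mol: 0.3 kcal/mol apart, within the allowance.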